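B: In `CC[C@@H:8](C)[CH2:3][N+:9](C)(C)[CH2-:2]>>C[N:9](C)[CH3:2].CC[C:8](C)=[CH2:3]`, which gives way ahead of the other once the path sets off: the C3-N9 bond or the H8-C8 bond?

A: Read the left side. N9 carries the formal positive charge and four carbons: two methyl groups, C2 and C3. C2 is a methylene end with the formal negative charge. C3 is a methylene joined to C8, and C8 holds H8, a methyl group and an ethyl group.

B: And the right side?

A: It holds the tertiary amine `C[N:9](C)[CH3:2]` and the alkene `[CH2:3]=[C:8](C)CC`. H8-C2 forms, H8-C8 breaks, C3-N9 breaks, and C8-C3 rises to a double bond.

A: The step drawn here, read from left to right, is an alpha',beta elimination of a free ammonium ylide over five centres, the ylide carbon taking the beta hydrogen, giving an alkene and a tertiary amine.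

B: H8 travels from C8 to C2, and those two carbons are linked through C3 and N9. Does all this happen in one go, or is there an intermediate on the way?

A: Along the path the bonds change in one stage.

B: What does the transition state look like?

A: The path opens with a C3-N9 distance of 1.53 Å at the reactant end of the path and an H8-C8 distance of 1.10 Å. The transition state has 2.20 Å for H8-C2 and 1.12 Å for H8-C8 and 1.91 Å for C3-N9 at the transition state. The chain from H8 to N9 shows an angle H8-C8-C3-N9 of 20° at the transition state. Once H8 has arrived on C2, the path closes with an H8-C2 distance of 1.10 Å at the product end of the path. For what comes next, by bond order is meant the Wiberg bond order in the IAO basis, by charge the IAO charge, at B3LYP-D3(BJ)/def2-SVP.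

B: How far has each bond come?

A: C3-N9 has made 39% of its change in bond order at the transition state. On the side of the hydrogen, H8-C8 has made 7% of its change in bond order, and H8-C2 has made 6% of its change in bond order. So to your question: along the path C3-N9 changes before H8-C8, and along the path H8-C8 and H8-C2 change together.

B: What about C8-C3, the bond that becomes the alkene?

A: The calculation has a C8-C3 bond order of 1.07 at the transition state.

B: Where does that place the transition state between the two ends?

A: This is an early transition state. The three forming and breaking bonds have made 17% of their change in bond order on average at the transition state, and the structure has a synchronicity of 0.37 at the transition state.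

B: Which atoms change charge on the way there?

A: The computed charges put C3 with a charge of -0.15 e at the reactant end of the path and C3 with a charge of -0.27 e at the transition state. On the methylene end stand C2 with a charge of -0.68 e at the reactant end of the path and C2 with a charge of -0.53 e at the transition state.

B: How high is the step?

A: Energies are given in free energy (harmonic, 1 atm) at ωB97M-V/def2-TZVP//B3LYP-D3(BJ)/def2-SVP in the gas phase and a barrier is counted from the reactant at its lowest located minimum, unless something else is named. The climb comes out as a barrier of 12.6 kcal/mol at ωB97M-V/def2-TZVP//B3LYP-D3(BJ)/def2-SVP in the gas phase, in free energy (harmonic, 1 atm), above the reactant at its lowest located minimum.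

B: And where does it end?

A: The step closes with a -56.1 kcal/mol reaction energy at ωB97M-V/def2-TZVP//B3LYP-D3(BJ)/def2-SVP in the gas phase, in free energy (harmonic, 1 atm), between the separate, relaxed molecules of the two sides.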